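`C/C(c1ccncc1)=[C:6]1/[CH2:5][C:4](=O)[O:7]1`

A methyl group and a pyridine ring, joined through the carbon opposite its nitrogen, share one alkene carbon, and that carbon is double-bonded to the ring atom C6 in `C/C(c1ccncc1)=[C:6]1/[CH2:5][C:4](=O)[O:7]1>>CC(c1ccncc1)=[C:6]=[O:7].O=[C:4]=[CH2:5]`. The step drawn here, read from left to right, is a [2+2] cycloreversion of a 4-alkylidene beta-lactone to two ketenes.

The starting molecule has a four-membered lactone ring, which runs C6, C5, C4, O7 and back to C6. C6 carries no hydrogen: its ring neighbours are C5 and O7, and its outside bond is the double bond to the carbon with the methyl group and the pyridine ring. C5 is a plain methylene carbon, with two hydrogens and no other substituent. C4 is the carbonyl carbon of the lactone, holding its carbonyl oxygen and single-bonded to C5 and O7. O7 is the ring oxygen, joined to C4 on one side and to C6 on the other.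

Two bonds break, C5-C6 and C4-O7, and they lie opposite each other in the ring. The ring is cut into two fragments of two ring atoms each, C6 with O7 and C4 with C5. C5-C4 rises to a double bond, and O7-C6 rises to a double bond. C6 now bears O7 as a doubly bonded oxygen alongside its double bond to the substituted carbon, giving the ketene `CC(=C=O)c1ccncc1`, with the methyl group and the pyridine ring on its end carbon. C4 now has double bonds to its oxygen and to C5, giving the ketene `C=C=O`, with a methylene end.

On geometries from B3LYP-D3(BJ)/def2-SVP throughout: electronic energies in the gas phase, with barriers from the reactant at its lowest located minimum. 47.6 kcal/mol at B3LYP/def2-SVP, 46.2 kcal/mol at B3LYP-D3(BJ)/def2-SVP: this step's barrier moves by -1.4 kcal/mol between the two. Its class, 42 steps computed alike, has a median of -1.3 kcal/mol for that change, with eight of ten from -1.9 kcal/mol to -1.0 kcal/mol: this step lies inside that span. The barrier at B3LYP/def2-SVP with the class's median added came within 0.6 kcal/mol of the barrier at B3LYP-D3(BJ)/def2-SVP in eight of ten or more of these steps: allow for as much on a next step of the class. This step's own sum, 46.3 kcal/mol, misses its barrier at B3LYP-D3(BJ)/def2-SVP by 0.1 kcal/mol: within the allowance; taken as it is, the barrier at B3LYP/def2-SVP misses that at B3LYP-D3(BJ)/def2-SVP by 1.4 kcal/mol; this step is one of the 42 steps counted.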